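How far along its path does the saddle point of the step `CC[N+:4](=[CH2:3])[O-:7].O=C1OC[CH:9]=[CH:5]1>>CC[N:4]1[CH2:3][C@@H:5]2C(=O)OC[C@@H:9]2[O:7]1` lie, and where does that place it among the steps of its class?

Two bonds have to be made, C3-C5 and O7-C9, and no bond is broken outright. Of the drawn double bonds, C3-N4 drops to a single bond and C5-C9 drops to a single bond. N4-O7 is drawn as a single bond on both sides of the arrow.

One partner, `[CH2:3]=[N+:4]([O-:7])CC`, is the nitrone: C3 is a methylene end, doubly bonded to N4; N4 carries the formal positive charge, an ethyl group and O7; and O7 carries the formal negative charge. The other partner, `O=C1[CH:5]=[CH:9]CO1`, is the alkene, a lactone whose ring of five atoms is made up of a carbonyl carbon, C5, C9, a methylene carbon and a ring oxygen.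

As drawn, from left to right, this step is a 1,3-dipolar cycloaddition of a nitrone to an alkene.

At the alkene, each reacting carbon carries one hydrogen. C5 stands next to the carbonyl carbon of the lactone, so the ester group sits directly on this end of the double bond. C9 stands next to the ring methylene, whose other neighbour is the ring oxygen. On the nitrone, C3 has two hydrogens and no other substituent, and O7 has N4 as its only neighbour. The ethyl group on N4 stands one atom away from each of the two reacting ends of the nitrone. The pairing as drawn joins the carbon end of the nitrone to C5, the carbon beside the carbonyl group, and the oxygen end to C9, the carbon beside the ring methylene. At the saddle point the reacting atoms C3, N4, O7, C9 and C5 form a ring of five atoms, and the shape is endo. In the product, `CC[N:4]1[CH2:3][C@@H:5]2C(=O)OC[C@@H:9]2[O:7]1`, N4 bears the ethyl group and is bonded to C3 and O7, and a second ring is fused to the lactone along C5-C9. The carbonyl group and the ring oxygen of the lactone stay as drawn. C5 and C9 are stereocentres as drawn, each with one hydrogen.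

A bond's progress is the share made of its change in Wiberg bond order from end to end of the path; the energies, electronic, in the gas phase, at B3LYP-D3(BJ)/def2-SVP, count from the complex of the two partners. 14.8 kcal/mol is the barrier, -18.1 kcal/mol the reaction energy. The saddle point in numbers: C3-C5 2.14 Å (bond order 0.40) and O7-C9 1.99 Å (bond order 0.43). The 415 steps of its class, computed alike, have a median of 39% for how far the two forming bonds have come at the saddle point, and eight of ten lie between 30% and 42%; here it is 43% on the mean: this step lies at the upper edge of that span, within a point of its end. Cut in two at their median reaction energy, -20.9 kcal/mol, these steps part so: the more downhill half has its saddle points at a median of 37%, the other half at 41%: in this class the bonds have come less far at the saddle points of the more downhill steps; this step is of the less downhill half. Beside two other classes computed alike, from the most downhill on, each with its median reaction energy and the median of how far the bonds have come at its saddle points: 158 steps of the kind a 1,3-dipolar cycloaddition of an azimine to an alkyne: -51.5 kcal/mol, 30%; this step's own class, 415 steps: -20.9 kcal/mol, 39%; 34 steps of the kind a [2+2] cycloreversion of a beta-lactam to an alkene and an isocyanate: +13.8 kcal/mol, 66%. Eight of ten or more of the steps of this step's class keep within 9 points of its median; allow for as much on a next step of the class; less far the more downhill that next step is.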